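Which bonds have to be made and which broken in `C/[N+:1]([CH2-:4])=[CH:3]/C#N.C[C:2]#[CH:8]>>C[N:1]1[CH2:4][C:2](C)=[CH:8][C@@H:3]1C#N`?

As drawn, from left to right, this step is a 1,3-dipolar cycloaddition of an azomethine ylide to an alkyne.

C3-C8 forms and C4-C2 forms; no atom leaves either molecule. The left-hand molecule, `[CH2-:4]/[N+:1](C)=[CH:3]\C#N`, is the ylide: N1 bears a methyl group and a formal positive charge, C4 is a methylene end with a formal negative charge, and C3, double-bonded to N1, carries one hydrogen and the cyano group. The right-hand molecule, `[CH:8]#[C:2]C`, is propyne: C2 carries a methyl group, C8 carries one hydrogen, and a triple bond joins them. The product, `C[C:2]1=[CH:8][C@H:3](C#N)[N:1](C)[CH2:4]1`, is neutral and holds a five-membered ring with one nitrogen. In it C8-C2 is a double bond, and N1 is joined to C3 and to C4 by single bonds. C3, now bonded to four different neighbours, is a stereocentre, drawn as one enantiomer.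

The geometries come from B3LYP-D3(BJ)/def2-SVP and stay the same at both levels; each reaction energy is taken between the separate, relaxed molecules of the two sides; electronic energies in the gas phase are used throughout. For this step the calculation gives a reaction energy of -72.2 kcal/mol at B3LYP-D3(BJ)/def2-SVP and of -65.5 kcal/mol at B3LYP-D3(BJ)/def2-TZVP: a shift of +6.7 kcal/mol. Among the 482 steps counted for this class, the shift has a median of +7.2 kcal/mol, eight of ten from +5.8 kcal/mol to +8.2 kcal/mol; this step is among those counted and lies inside that span. For a further step of this class, the estimate of the reaction energy at B3LYP-D3(BJ)/def2-TZVP is the value at B3LYP-D3(BJ)/def2-SVP plus 7.2 kcal/mol, usually to within 1.4 kcal/mol, as far as that span reaches from the median; what the margin covers is the shift's spread among the counted steps, not the error of either level. On this step: -72.2 kcal/mol plus 7.2 kcal/mol gives -65.0 kcal/mol; the value computed at B3LYP-D3(BJ)/def2-TZVP is -65.5 kcal/mol, 0.5 kcal/mol away, inside the margin.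

How often such an estimate holds was counted on some computed cases of the class; for further cases it may hold less often.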